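`CC(=O)[C:1]#[N+:6][S-:9].FC(F)(F)Oc1ccc([C:4]#[N:8])cc1`

An acetyl group sits directly on C1 of one molecule, and a substituted phenyl ring sits directly on C4 of the other: `CC(=O)[C:1]#[N+:6][S-:9].FC(F)(F)Oc1ccc([C:4]#[N:8])cc1>>CC(=O)[c:1]1[n:6][s:9][c:4](-c2ccc(OC(F)(F)F)cc2)[n:8]1`.

The step drawn here, read from left to right, is a 1,3-dipolar cycloaddition of a nitrile sulfide to a nitrile.

The nitrile sulfide is a short open chain. Its carbonyl carbon bears a methyl group and is bonded to C1. C1 is triply bonded to N6, which carries the formal positive charge. N6 is bonded to S9, the end atom of the chain, which carries the formal negative charge. No hydrogen sits on C1, N6 or S9.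

The nitrile is a benzene ring with two substituents on opposite ring positions. One is the cyano group, made of C4 and N8; the other is a trifluoromethoxy group, attached to the ring through its oxygen. C4 is bonded to a ring carbon and triply bonded to N8, the end atom of the group. Neither atom carries a formal charge.

Two bonds form: C1-N8 and S9-C4. The carbon end of the nitrile sulfide, C1, bonds to the nitrogen of the cyano group, and its sulfur end, S9, bonds to the carbon of that group. No bond breaks. C1-N6 and N8-C4 are drawn triple in the reactants, and neither stays triple in the product: each is a ring bond there.

The product is a neutral molecule with a new five-membered ring of two carbons, two nitrogens and one sulfur. The acetyl group now stands on a ring carbon between two nitrogens, and the aryl ring on a ring carbon between nitrogen and sulfur.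

B3LYP-D3(BJ)/def2-SVP, gas phase, for energies, geometries and harmonic frequencies alike; in this class two molecules meet at the saddle point, and both barriers count from the separated molecules.

Vibrations keep half a quantum each even at absolute zero: the zero-point energy; its change on the way to the saddle point goes into the barrier.

In electronic energy 2.6 kcal/mol, with zero-point energy 3.4 kcal/mol: this reaction's correction comes to +0.8 kcal/mol.

Four in five of 30 counted reactions of the class show a correction from +0.6 kcal/mol to +1.3 kcal/mol, median +0.9 kcal/mol.

Adding 0.9 kcal/mol to the electronic barrier of each of these reactions gave the one with zero-point energy to within 0.4 kcal/mol in at least four cases in five: the margin to keep.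

Here: 3.5 kcal/mol by the sum, 3.4 kcal/mol by the calculation: 0.1 kcal/mol apart, inside the margin.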